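Which bonds have to be made and which have to be broken in `O=c1o[cH:7][c:9](-c2ccccc2)[cH:1][cH:5]1.C[C:4]#[CH:2]>>C[C:4]1=[CH:2][C@H:5]2C(=O)O[C@@H:7]1[C:9](c1ccccc1)=[CH:1]2`? As drawn, from left to right, this step is a Diels-Alder reaction of a 2-pyrone with an alkyne. You have two new bonds to make, C5-C2 and C7-C4. No bond has to break outright: the remaining changes are changes of bond order between atoms that stay joined.

What are the two molecules? Take the ring partner, `O=c1[cH:5][cH:1][c:9](-c2ccccc2)[cH:7]o1`. It is a six-membered ring of five carbons and one oxygen, and from the carbonyl carbon it runs through C5, C1, C9 and C7 back to the ring oxygen. C5 bears a hydrogen and is bound to the carbonyl carbon. C7 bears a hydrogen and is bound to the ring oxygen. C1 bears a hydrogen, and C9 bears the phenyl group. The other partner, `[CH:2]#[C:4]C`, is propyne: a triple bond joins C2, which bears a hydrogen, to C4, which bears a methyl group. The hydrogen-bearing C2 is the atom that bonds to C5, and the methyl-bearing C4 is the atom that bonds to C7.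

Now write the ring with alternating bonds, with C5-C1 and C9-C7 double and C1-C9 single. C5-C1 drops to a single bond, C9-C7 drops to a single bond, and C1-C9 rises to a double bond. The triple bond C2-C4 becomes a double bond.

What is new in the product, `C[C:4]1=[CH:2][C@@H:5]2[CH:1]=[C:9](c3ccccc3)[C@H:7]1OC2=O`? It has a two-ring skeleton in which C5 and C7 are bridgeheads, each still bearing its hydrogen. Three bridges of two atoms join them: C2-C4, C1-C9, and the carbonyl carbon with the ring oxygen. Geometries from B3LYP-D3(BJ)/def2-SVP; on them electronic energies in the gas phase, barriers from the separated molecules. This step's barrier reads 23.2 kcal/mol at M06-2X/def2-TZVP and 22.6 kcal/mol at ωB97M-V/def2-TZVP, a move by -0.6 kcal/mol. Over 163 steps of the class, computed alike, that change has a median of -0.5 kcal/mol; its middle eight tenths run from -1.0 kcal/mol to -0.1 kcal/mol: this step lies inside that span. Between M06-2X/def2-TZVP and ωB97M-V/def2-TZVP the class's median move is small, -0.5 kcal/mol: on a next step of this class computed alike it is the allowance that counts: 0.5 kcal/mol around the barrier at M06-2X/def2-TZVP with the median added, as in eight of ten or more of these steps. For this step too the sum came within the allowance: 22.7 kcal/mol, 0.1 kcal/mol from its barrier at ωB97M-V/def2-TZVP; taken as it is, the barrier at M06-2X/def2-TZVP misses that at ωB97M-V/def2-TZVP by 0.6 kcal/mol; this step is itself among the 163 steps counted.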